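Student: What becomes of the ring's nitrogens when this ring meets the alkyne?

Tutor: Let us make that one pointed question: at the saddle point, does the ring still hold its two neighbouring nitrogens? Start from the reaction as drawn: `C[c:6]1nc[cH:7][n:5][n:2]1.COC(C)(C)[C:4]#[CH:1]>>COC(C)(C)[c:4]1[c:6](C)nc[cH:7][cH:1]1.[N:5]#[N:2]`. As drawn, from left to right, this step is a Diels-Alder reaction of a triazine or pyridazine with an alkyne in which dinitrogen leaves in the same kinetic step. From the saddle point the path followed at this level leads down to the aromatic ring and dinitrogen and passes the bicyclic adduct's geometry without stopping at a minimum.

Now read the structures. Of the two molecules, partner A is `C[c:6]1nc[cH:7][n:5][n:2]1`, which bears N2, N5, C6 and C7, and partner B is `[CH:1]#[C:4]C(C)(C)OC`, which bears C1 and C4. Partner A is a ring of six atoms, three of them nitrogen. In partner A, C6 bears a methyl group and C7 bears a hydrogen. In partner B, C1 carries a hydrogen, and C4 carries a carbon bearing two methyl groups and a methoxy group. Two bonds must form, C6-C4 and C7-C1, and two must break, C6-N2 and N5-C7. The atoms N2 and N5 leave as dinitrogen. Notice that C6-C4 joins two carbons with substituents, while C7-C1 joins two carbons that each carry a hydrogen. Do the two new contacts have the same length at the saddle point, and how much have the ring bonds stretched?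

The optimised structure has lengths of 2.40 Å for C6-C4 and 2.03 Å for C7-C1 and 1.39 Å for C6-N2 and 1.39 Å for N5-C7 at the transition state. The ring bonds that must break start from C6-N2 measuring 1.34 Å at the reactant end of the path and N5-C7 measuring 1.33 Å. The new carbon-carbon bonds finish with C6-C4 measuring 1.42 Å at the product end of the path and C7-C1 measuring 1.39 Å.

How far has each bond come? We need a measure for that, and the bond orders are of Wiberg's kind, in the IAO basis and the charges are IAO charges, at B3LYP-D3(BJ)/def2-SVP. In the calculation, C6-C4 has made 20% of its change in bond order at the transition state, and C7-C1 has made 29% of its change in bond order. For the ring bonds, C6-N2 has made 14% of its change in bond order, and N5-C7 has made 18% of its change in bond order. Over the whole set, the four forming and breaking bonds have made 21% of their change in bond order on average, and the transition state is early.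

What about the sequence? Along the path C6-N2 lags behind C7-C1, and along the path N5-C7 lags behind C7-C1. Along the path N5-C7 and C6-N2 change together. The path runs in two stages through a single transition state, with no minimum between them.

Which partner gives electrons as the two meet? Partner B has given up 0.04 e of charge at the transition state, and partner A has taken up 0.04 e of charge at the transition state.

How high is the climb to that saddle point? Here the level is ωB97M-V/def2-TZVP//B3LYP-D3(BJ)/def2-SVP in the gas phase, energies are told in electronic energy and a barrier is measured from the complex of the two partners, save where something else is named. The calculation arrives at a barrier that comes to 32.7 kcal/mol in electronic energy above the complex of the two partners at ωB97M-V/def2-TZVP//B3LYP-D3(BJ)/def2-SVP in the gas phase.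

And where does the step end? It ends with a reaction energy that comes to -91.7 kcal/mol in electronic energy between the minima at the two ends of the path at ωB97M-V/def2-TZVP//B3LYP-D3(BJ)/def2-SVP in the gas phase.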